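`[H]/[N:5]=[CH:4]\C.C=[C:9](C)[CH:8](C)[OH:1]`

The bonds to make are C9-C4 and H1-N5, and the bonds to break are C8-C9 and O1-H1, in this step: `[H]/[N:5]=[CH:4]\C.C=[C:9](C)[CH:8](C)[OH:1]>>C[CH:8]=[O:1].C=[C:9](C)[CH:4](C)[NH2:5]`. The steps of its class are taken from two public data sets and computed anew: those in which the same pattern of bonds between the same elements forms, breaks and changes in order.

Left side: two neutral molecules. The imine is ethanimine, `[H]/[N:5]=[CH:4]\C`. Its C4 carries a methyl group and one hydrogen and is doubly bonded to N5, and N5 carries one hydrogen of its own. The other partner is an alcohol, `C=[C:9](C)[CH:8](C)[OH:1]`. Its C8 carries a methyl group, one hydrogen and the hydroxyl oxygen O1, with H1 sitting on O1. C9, joined to C8, carries a methyl group and a terminal methylene group through a carbon-carbon double bond. That double bond is drawn on both sides of the reaction.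

Now the changes. C8-C9 breaks and C9-C4 forms, so the isopropenyl group passes from the alcohol carbon to the imine carbon. O1-H1 breaks and H1-N5 forms, so the hydrogen passes from oxygen to nitrogen. C8-O1 rises to a double bond and C4-N5 drops to a single bond. All of this belongs to one step, and at its saddle point the reacting atoms C8, C9, C4, N5, H1 and O1 form a ring of six atoms.

New on the right: acetaldehyde, `C[CH:8]=[O:1]`, where C8 now bears a carbonyl oxygen, and an amine, `C=[C:9](C)[CH:4](C)[NH2:5]`, where C4 now bears the isopropenyl group and N5 is an amino group holding the former H1.

The geometries come from B3LYP-D3(BJ)/def2-SVP; the barriers, electronic energies in the gas phase, count from the separated molecules. 48.5 kcal/mol at B3LYP/def2-SVP, 40.5 kcal/mol at B3LYP-D3(BJ)/def2-SVP: this step's barrier moves by -8.0 kcal/mol between the two. The 130 steps of its class computed alike show -6.7 kcal/mol in the median for that change, eight of ten between -8.1 kcal/mol and -5.5 kcal/mol: this step lies inside that span. In eight of ten or more of these steps the class's median, added to the barrier at B3LYP/def2-SVP, gave the barrier at B3LYP-D3(BJ)/def2-SVP to within 1.4 kcal/mol: on a next step of the class computed alike allow for that much. For this step too the sum came within the allowance: 41.8 kcal/mol, 1.3 kcal/mol from its barrier at B3LYP-D3(BJ)/def2-SVP; with nothing added the two barriers lie 8.0 kcal/mol apart; this step is one of the 130 steps counted.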